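`C[C:1]1=[C:9](OC(F)(F)F)[CH2:3][O:7][S@:2](=O)[CH2:6]1`

Two bonds have to break, C6-S2 and C3-O7, and we read them off the step on the board, `C[C:1]1=[C:9](OC(F)(F)F)[CH2:3][O:7][S@:2](=O)[CH2:6]1>>C[C:1]([C:9](OC(F)(F)F)=[CH2:3])=[CH2:6].O=[S:2]=[O:7]`. Going round the ring of the reactant we pass six atoms: C1, C9, C3, O7, S2, C6. The methyl group stands on C1, the trifluoromethoxy group on C9, and S2 carries an oxygen outside the ring. The two methylene carbons each hold a heteroatom of the ring: C3 holds O7, and C6 holds S2.

Now we follow the electrons round. C6-C1 rises to a double bond. C9-C3 rises to a double bond. C1-C9 drops to a single bond. O7-S2 rises to a double bond, and O7 leaves on S2 as part of sulfur dioxide.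

The step drawn here, read from left to right, is a retro-hetero-Diels-Alder loss of sulfur dioxide from a sultine to a diene.

At the saddle point the reacting atoms form a ring of six atoms, and its shape is endo. We have that saddle point and the minima on both sides from an optimisation at B3LYP-D3(BJ)/def2-SVP in the gas phase, and every other level on our list is a single point on those structures. Two questions stand on the board. How high is the barrier at each level? And how far does each number lie from the one at the geometry's own level?

Here the level is B3LYP-D3(BJ)/def2-SVP in the gas phase, energies are told in electronic energy and a barrier is measured from the reactant at its lowest located minimum, save where something else is named. Our list opens with a barrier that comes to 20.4 kcal/mol in electronic energy above the reactant at its lowest located minimum at B3LYP-D3(BJ)/def2-SVP in the gas phase. Beside it we write a barrier that comes to 25.7 kcal/mol in electronic energy above the reactant at its lowest located minimum at PBE0-D3(BJ)/def2-SVP//B3LYP-D3(BJ)/def2-SVP in the gas phase. Next comes one functional with two basis sets. With the first of them the step has a barrier that comes to 29.1 kcal/mol in electronic energy above the reactant at its lowest located minimum at M06-2X/6-31G(d)//B3LYP-D3(BJ)/def2-SVP in the gas phase. With the second it has a barrier that comes to 27.0 kcal/mol in electronic energy above the reactant at its lowest located minimum at M06-2X/6-311+G(d,p)//B3LYP-D3(BJ)/def2-SVP in the gas phase. Two levels remain. One of them yields a barrier that comes to 24.9 kcal/mol in electronic energy above the reactant at its lowest located minimum at ωB97X-D/6-311+G(d,p)//B3LYP-D3(BJ)/def2-SVP in the gas phase. The other yields a barrier that comes to 24.3 kcal/mol in electronic energy above the reactant at its lowest located minimum at ωB97M-V/def2-TZVP//B3LYP-D3(BJ)/def2-SVP in the gas phase.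

Now the far side of the step, with sulfur dioxide and the diene apart from each other. We keep the same sequence of levels and begin with a reaction energy that comes to 15.1 kcal/mol in electronic energy between the separate, relaxed molecules of the two sides at B3LYP-D3(BJ)/def2-SVP in the gas phase. Beside it stands a reaction energy that comes to 22.6 kcal/mol in electronic energy between the separate, relaxed molecules of the two sides at PBE0-D3(BJ)/def2-SVP//B3LYP-D3(BJ)/def2-SVP in the gas phase. The pair with one functional has a reaction energy that comes to 19.7 kcal/mol in electronic energy between the separate, relaxed molecules of the two sides at M06-2X/6-31G(d)//B3LYP-D3(BJ)/def2-SVP in the gas phase. Its second member has a reaction energy that comes to 17.5 kcal/mol in electronic energy between the separate, relaxed molecules of the two sides at M06-2X/6-311+G(d,p)//B3LYP-D3(BJ)/def2-SVP in the gas phase. Then we write a reaction energy that comes to 12.5 kcal/mol in electronic energy between the separate, relaxed molecules of the two sides at ωB97X-D/6-311+G(d,p)//B3LYP-D3(BJ)/def2-SVP in the gas phase. The list closes with a reaction energy that comes to 8.7 kcal/mol in electronic energy between the separate, relaxed molecules of the two sides at ωB97M-V/def2-TZVP//B3LYP-D3(BJ)/def2-SVP in the gas phase.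

We return to the barriers and set each level against the geometry's own, in the same sequence. To start with, in electronic energy in the gas phase, the change from B3LYP-D3(BJ)/def2-SVP to PBE0-D3(BJ)/def2-SVP//B3LYP-D3(BJ)/def2-SVP raises the barrier, counted from the reactant at its lowest located minimum, by 5.3 kcal/mol. For the first basis set of the pair, in electronic energy in the gas phase, the change from B3LYP-D3(BJ)/def2-SVP to M06-2X/6-31G(d)//B3LYP-D3(BJ)/def2-SVP raises the barrier, counted from the reactant at its lowest located minimum, by 8.7 kcal/mol. For the second, in electronic energy in the gas phase, the change from B3LYP-D3(BJ)/def2-SVP to M06-2X/6-311+G(d,p)//B3LYP-D3(BJ)/def2-SVP raises the barrier, counted from the reactant at its lowest located minimum, by 6.6 kcal/mol. Then, in electronic energy in the gas phase, the change from B3LYP-D3(BJ)/def2-SVP to ωB97X-D/6-311+G(d,p)//B3LYP-D3(BJ)/def2-SVP raises the barrier, counted from the reactant at its lowest located minimum, by 4.5 kcal/mol. Finally, in electronic energy in the gas phase, the change from B3LYP-D3(BJ)/def2-SVP to ωB97M-V/def2-TZVP//B3LYP-D3(BJ)/def2-SVP raises the barrier, counted from the reactant at its lowest located minimum, by 3.9 kcal/mol.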